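`CC(C)(c1ccccc1Cl)[S@H+:8][SiH2-:4]`

Let us stand at the board and read what is drawn on the left. The sulfur S8 has three neighbours: a hydrogen, H8; a silicon, Si4; and a carbon that bears two methyl groups and a six-membered benzene ring. That ring carries a chlorine on the ring carbon next to the point of attachment. Si4 bears two hydrogens besides S8. As drawn, S8 has a formal positive charge and Si4 a formal negative charge.

The step on the board is `CC(C)(c1ccccc1Cl)[S@H+:8][SiH2-:4]>>CC(C)(c1ccccc1Cl)[S:8][SiH3:4]`.

The step drawn here, read from left to right, is a shift of a hydrogen from sulfur to silicon in the Lewis adduct of a silylene with a single thiol molecule, the second half of the insertion into the S-H bond, computed in the gas phase.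

Now we compare the two sides atom by atom. The Si4-H8 bond forms and the S8-H8 bond breaks: one bond of each kind. On the right, S8 has two neighbours, the same carbon and Si4, and Si4 has four, namely S8 and three hydrogens. Both atoms are drawn there with no formal charge. The methyl groups, the ring and its chlorine are drawn alike on both sides. H8 is the one atom that moves from one partner to another.

Two things stay open for us: where the transition state lies on the path, and how high it stands. Before we walk along the path, a word on conventions: unless the sentence names something else, read every energy as electronic energy at B3LYP-D3(BJ)/def2-SVP in the gas phase and every barrier as measured from the minimum at the reactant end of the path. Likewise, the charges are IAO charges and the bond orders are of Wiberg's kind, in the IAO basis.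

Let us keep our eyes on three atoms. For H8 and its two partners, S8 and Si4, at 5% of the stretch of the path in which the bonds change, the electronic energy at B3LYP-D3(BJ)/def2-SVP in the gas phase is 9.3 kcal/mol above the minimum at the reactant end of the path, with Si4-H8 at 2.24 Å (bond order 0.06), S8-H8 at 1.36 Å (0.90).

Where does the transition state lie? The transition state lies at 63% of the stretch of the path in which the bonds change. Judged by how far the bond changes have come at the transition state, 59% on average (under 40% early, over 60% late), the transition state is central; the per cent of the stretch says where it lies on the way, which is another measure.

We turn to the same three atoms, S8, H8 and Si4, at that place on the path: at 63% of the stretch of the path in which the bonds change, the electronic energy at B3LYP-D3(BJ)/def2-SVP in the gas phase is 16.3 kcal/mol above the minimum at the reactant end of the path, with Si4-H8 at 1.64 Å (bond order 0.55), S8-H8 at 1.64 Å (0.42). The path goes on beyond the point at 63% of that stretch: the energy there is still 59.6 kcal/mol above the minimum at the product end of the path. The calculation gives the step a reaction energy of -43.3 kcal/mol at B3LYP-D3(BJ)/def2-SVP in the gas phase, in electronic energy, between the minima at the two ends of the path.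

How high is the climb from the reactant end? The calculation finds a 16.3 kcal/mol barrier at B3LYP-D3(BJ)/def2-SVP in the gas phase, in electronic energy, above the minimum at the reactant end of the path. Right beside it stands a 19.7 kcal/mol barrier at ωB97M-V/def2-TZVP//B3LYP-D3(BJ)/def2-SVP in the gas phase, in electronic energy, above the minimum at the reactant end of the path.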